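I begin with the drawing: `C[CH:7]=[N+:6]=[N-:5].Fc1c(F)c(F)c(C[C:3]#[CH:4])c(F)c1F>>C[C@H:7]1[N:6]=[N:5][CH:4]=[C:3]1Cc1c(F)c(F)c(F)c(F)c1F`. The diazo molecule comes next. C7 carries a methyl group and one hydrogen, and it is double-bonded to N6. N6 bears the formal positive charge. N5, at the end of the chain, bears the formal negative charge. Now the alkyne. C4 is the terminal carbon and carries a hydrogen. C3 carries a methylene group, and that methylene group links the triple bond to a benzene ring with five fluorines. That ring is drawn alike on both sides.

Now the bonds. C7-C3 forms. N5-C4 forms. I count two new bonds, and the product has a ring of five atoms: C7, N6, N5, C4 and C3. C7-N6 drops to a single bond. C3-C4 drops to a double bond. The methyl group stays on C7, and the methylene group stays on C3. The step drawn here, read from left to right, is a 1,3-dipolar cycloaddition of a diazo compound to an alkyne. At the saddle point, the reacting atoms form a ring of five atoms.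

Three things are open. How high is that saddle point above the two molecules? How much energy lies between the two sides? How far does each number differ from level to level?

I fix the terms now: here the level is B3LYP-D3(BJ)/def2-SVP in the gas phase, energies are told in electronic energy and a barrier is measured from the separated molecules, save where something else is named. The saddle point and the minima on both sides were optimised at B3LYP-D3(BJ)/def2-SVP, and every other level here is a single point on those geometries.

I start at the geometry's own level, with a barrier of 11.1 kcal/mol above the separated molecules, in electronic energy at B3LYP-D3(BJ)/def2-SVP in the gas phase. For the two sides, I write down a reaction energy of -58.1 kcal/mol between the separate, relaxed molecules of the two sides, in electronic energy at B3LYP-D3(BJ)/def2-SVP in the gas phase.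

Next, on those same geometries, I take a barrier of 13.0 kcal/mol above the separated molecules, in electronic energy at M06-2X/6-31G(d)//B3LYP-D3(BJ)/def2-SVP in the gas phase. Between the two sides stands a reaction energy of -63.3 kcal/mol between the separate, relaxed molecules of the two sides, in electronic energy at M06-2X/6-31G(d)//B3LYP-D3(BJ)/def2-SVP in the gas phase. With B3LYP-D3(BJ)/def2-SVP as the reference, M06-2X/6-31G(d)//B3LYP-D3(BJ)/def2-SVP gives a barrier, counted from the separated molecules, that is 1.9 kcal/mol higher, in electronic energy in the gas phase.

Two levels remain, and they share a basis set. Here the saddle point comes with a barrier of 14.2 kcal/mol above the separated molecules, in electronic energy at ωB97M-V/def2-TZVP//B3LYP-D3(BJ)/def2-SVP in the gas phase. The two sides are separated by a reaction energy of -59.9 kcal/mol between the separate, relaxed molecules of the two sides, in electronic energy at ωB97M-V/def2-TZVP//B3LYP-D3(BJ)/def2-SVP in the gas phase. With B3LYP-D3(BJ)/def2-SVP as the reference, ωB97M-V/def2-TZVP//B3LYP-D3(BJ)/def2-SVP gives a barrier, counted from the separated molecules, that is 3.1 kcal/mol higher, in electronic energy in the gas phase.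

On the same geometries, the last one gives a barrier of 16.1 kcal/mol above the separated molecules, in electronic energy at ωB97X-D/def2-TZVP//B3LYP-D3(BJ)/def2-SVP in the gas phase. For the two sides I note a reaction energy of -58.7 kcal/mol between the separate, relaxed molecules of the two sides, in electronic energy at ωB97X-D/def2-TZVP//B3LYP-D3(BJ)/def2-SVP in the gas phase. With B3LYP-D3(BJ)/def2-SVP as the reference, ωB97X-D/def2-TZVP//B3LYP-D3(BJ)/def2-SVP gives a barrier, counted from the separated molecules, that is 5.0 kcal/mol higher, in electronic energy in the gas phase.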